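`CCC[C:7](COC)=[O+:8][BH-:6](C)C`

Student: What happens to the hydrogen on boron in this adduct, and where along the path does the transition state lie?

Tutor: Let us begin with what the drawing itself tells us. C7 carries a propyl chain and a methoxymethyl group, and it is double-bonded to O8. O8 bears a formal positive charge and is joined to B6, which bears a formal negative charge. B6 holds two methyl groups and H6, so H6 and C7 are linked through B6 and O8. The ether oxygen of the methoxymethyl group stands one carbon away from C7, and its bonds are the same on both sides of the drawing.

Here is the reaction as drawn: `CCC[C:7](COC)=[O+:8][BH-:6](C)C>>CCC[C@@H:7](COC)[O:8][B:6](C)C`. As drawn, from left to right, this step is a hydride shift from boron to carbon in the Lewis adduct of a borane and a carbonyl compound.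

Now read the two sides against each other. H6-C7 forms and B6-H6 breaks. C7-O8 drops to a single bond. On the right, C7 holds four different groups: the propyl chain, the methoxymethyl group, the former H6 and O8, which links C7 to B6. The formal charges on O8 and B6 are gone, and B6 keeps its two methyl groups. Those are the changes the drawing demands; the height of the path and the place of its crest are for the calculation.

Two conventions apply to everything that comes next. Energies are given in electronic energy at B3LYP-D3(BJ)/def2-SVP in the gas phase and a barrier is counted from the minimum at the reactant end of the path, unless something else is named. Charges are IAO charges and bond orders are Wiberg bond orders in the IAO basis. The path runs in one stage.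

Where does the transition state lie? The transition state is reached at 16% of the stretch of the path in which the bonds change.

Taken as a pair, how far have H6-C7 and B6-H6 come at that point? Early or late is judged here by the bond orders: on average the two forming and breaking bonds have come 12% of their way at the transition state (early under 40%, late over 60%), which makes it early; the place on the way, in per cent of the stretch, is a second measure.

How high is the climb to it? The calculation finds a barrier of 11.1 kcal/mol in electronic energy above the minimum at the reactant end of the path at B3LYP-D3(BJ)/def2-SVP in the gas phase. Beside it stands a barrier of 10.0 kcal/mol in electronic energy above the minimum at the reactant end of the path at ωB97M-V/def2-TZVP//B3LYP-D3(BJ)/def2-SVP in the gas phase.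

Where do H6-C7 and B6-H6 stand further along the path? The point at 52% of the stretch of the path in which the bonds change has an electronic energy at B3LYP-D3(BJ)/def2-SVP in the gas phase of 2.0 kcal/mol below the minimum at the reactant end of the path, with 1.28 Å for H6-C7 (bond order 0.58), 1.47 Å for B6-H6 (0.30).

And where do the same two bonds stand further on still? The point at 99% of that stretch has an energy of -20.9 kcal/mol, with 1.12 Å for H6-C7 (bond order 0.87), 1.98 Å for B6-H6 (0.04).

From the point at 99% of that stretch the energy has 19.4 kcal/mol yet to fall to the minimum at the product end of the path. The step comes with a reaction energy of -40.3 kcal/mol in electronic energy between the minima at the two ends of the path at B3LYP-D3(BJ)/def2-SVP in the gas phase.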